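Student: Which bonds have to be made and broken to take this open chain to its ring, and how high is the barrier?

Tutor: Let us put the reaction in front of us: `C[C:5]#[N+:2][C-:7](c1ccccc1Cl)[CH:6]=[CH2:4]>>C[C:5]1=[N:2][C:7](c2ccccc2Cl)=[CH:6][CH2:4]1`. The step drawn here, read from left to right, is a 1,5-electrocyclisation of a C-vinyl nitrile ylide.

One bond has to be made, C5-C4, and none has to be broken outright. Three further bonds change as drawn in the same step: C5-N2 passes from a triple bond to a double bond, C6-C4 drops to a single bond, and C7-C6 rises to a double bond.

Now the reactant, atom by atom. Read along the chain, it runs C4, C6, C7, N2, C5. C4 is a methylene end, double-bonded to C6, which carries one hydrogen. C6 is singly bonded to C7, the carbon with the formal negative charge. Besides C6 and N2, C7 carries an ortho-chlorophenyl group: a benzene ring with chlorine on the ring carbon next to the one bonded to C7. N2 bears the formal positive charge, with a single bond to C7 and a triple bond to C5. C5 carries a methyl group as its sole substituent. The two ends of the chain, C4 and C5, are the atoms that meet in the new bond. The methyl group and the chlorophenyl group take part in none of the bond changes, and every hydrogen stays on its carbon.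

The product is a neutral five-membered ring of four carbons and one nitrogen: C5 bears the methyl group, C7 the chlorophenyl group, C4 its two hydrogens and C6 its one, and the formal charges on N2 and C7 are gone.

Counted from the reactant at its lowest located minimum; in this class one molecule passes through the saddle point; all at B3LYP-D3(BJ)/def2-SVP, geometries and harmonic frequencies too, as an ideal gas at 298.15 K and 1 atm. Added here are the changes in zero-point energy and thermal enthalpy and the entropy term, which is minus the temperature times the change in entropy. 12.9 kcal/mol in electronic energy, 13.3 kcal/mol in free energy: a correction of +0.4 kcal/mol. By itself the entropy term is +1.6 kcal/mol: on one molecule's way to the saddle point, translation and nearly all rotation stay as they were. 66 reactions counted for the class: a median correction of +0.7 kcal/mol, four in five between -0.2 kcal/mol and +1.0 kcal/mol; here it lies inside that range. Among these reactions a correction of +0.7 kcal/mol brought the electronic barrier to the one in free energy, within a margin of 0.9 kcal/mol, in at least four cases in five. Here: 12.9 kcal/mol plus 0.7 kcal/mol makes 13.6 kcal/mol, against 13.3 kcal/mol computed: 0.3 kcal/mol apart, inside the margin.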